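Take the reaction as drawn: `C[C:6](=O)[C@:3]1(C)[CH:1]=[CH:8][C:2](c2ccc(Cl)cc2)=[CH:5]1>>C[C:6](=O)[C@H:1]1[C:3](C)=[CH:5][C:2](c2ccc(Cl)cc2)=[CH:8]1`. Start on the left at C3. It is the one saturated carbon of a five-membered ring, and it carries two groups: a methyl group and an acetyl group, the latter joined through its carbonyl carbon C6. With no hydrogen on it, C3 is a quaternary stereocentre. The other four ring atoms are alkene carbons, so the ring is a cyclopentadiene: one double bond joins C1 and C8, the other joins C2 and C5. C1 and C5 are the two ring neighbours of C3, and each bears one hydrogen. C8 bears a hydrogen as well. C2 holds the para-chlorophenyl group, and its ring neighbours are C5 and C8.

Now the right-hand side. The acetyl group stands on C1, which keeps its hydrogen and is the saturated ring carbon and the stereocentre of the product. C3 keeps its methyl group and is an alkene carbon. The para-chlorophenyl group stays on C2, and the hydrogens on C5 and C8 stay where they are. Both sides are neutral and hold the same atoms, so the two structures are isomers, and the ring is still a five-membered cyclopentadiene.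

The moving part is therefore the acetyl group, which goes one atom along the ring, from C3 to its neighbour C1. C6-C1 forms and C6-C3 breaks. Read round the ring, the double bonds have to shift to keep every carbon's count of bonds right. C3-C5 rises to a double bond, and C8-C2 rises to a double bond. C1-C8 drops to a single bond, and C2-C5 drops to a single bond. How high is the barrier to this move of the acetyl group?

Energies are electronic, at B3LYP-D3(BJ)/def2-SVP; the barrier is counted from the minimum at the reactant end of the path; each number in a solvent rests on single points at the gas-phase geometries and is set against the gas phase; 0.5 kcal/mol or less counts as about the same. In the calculation, the step has a barrier of 18.8 kcal/mol in the gas phase. The conductor-like model raises the barrier by 0.9 kcal/mol in acetonitrile and raises it by 0.5 kcal/mol in toluene: the second counts as about the same as in the gas phase. SMD raises the barrier by 0.8 kcal/mol in acetonitrile and raises it by 0.4 kcal/mol in toluene: the second counts as about the same as in the gas phase. The conductor-like model and SMD lie within 0.5 kcal/mol of each other in the barrier, for each solvent. C6 is the carbonyl carbon of the acetyl group on both sides of the reaction. The charges are IAO charges. The labelled atoms are the ring carbons C1, C2, C3, C5 and C8 and the carbonyl carbon C6: C6-C1 forms, C6-C3 breaks, C3-C5 and C8-C2 rise to double bonds, and C1-C8 and C2-C5 drop to single bonds. The labelled atoms bear about as much charge, whatever its sign, at the transition state as at the reactant end of the path. Take 100 steps computed alike whose labelled atoms bear about as much charge, signs aside, at the transition state: acetonitrile in the conductor-like model lowers the barrier in 46 of them, leaves it about the same in 36 and raises it in 18; this step is among the 18 with the higher barrier; in SMD acetonitrile raises this step's barrier.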